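In `c1ccc(O[C:7](=[CH2:4])[CH2:8][O:5][C:2]#[N:3])cc1>>c1ccc(O[C:7]([CH2:4][N:3]=[C:2]=[O:5])=[CH2:8])cc1` a phenoxy group sits on C7, and in the other member of the pair, `C[Si](C)(C)[C:7](=[CH2:4])[CH2:8][O:5][C:2]#[N:3]>>C[Si](C)(C)[C:7]([CH2:4][N:3]=[C:2]=[O:5])=[CH2:8]`, a trimethylsilyl group sits on that same carbon. Everything else is shared: C4, C7 and C8 form the allyl unit, with C4 as a methylene end and the cyanate group held on C8 through O5. As drawn, N3-C4 forms and O5-C8 breaks, while C7-C4 drops to a single bond, C2-N3 drops to a double bond, and C8-C7 and C2-O5 each rise to a double bond. The group that varies stands next to the reacting ends: its carbon, C7, is bonded to both C4 and C8, and neither N3-C4 nor O5-C8 touches it. At the transition state the reacting atoms form a ring of six atoms.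

The forecaster reasoned that the allyl fragment would carry some positive character at the transition state. It reasoned that an oxygen lone pair on C7 should push density into that delocalised fragment. The forecaster expected the phenoxy group to stabilise the reactant as well, but it judged that effect to be the weaker one. The trimethylsilyl group was thought to be a weaker donor from this position, and the forecaster thought that member would sit close to an allyl cyanate with nothing on C7. The forecaster concluded that the phenoxy member would have the lower barrier, and it guessed a definite gap between the two members.

Energies are given in electronic energy at ωB97M-V/def2-TZVP//B3LYP-D3(BJ)/def2-SVP in the gas phase, unless something else is named, and a barrier is counted from the reactant at its lowest located minimum. On the order of the two barriers, the blind forecast that the phenoxy member would have the lower barrier does not hold: the barrier in electronic energy above the reactant at its lowest located minimum at ωB97M-V/def2-TZVP//B3LYP-D3(BJ)/def2-SVP in the gas phase for the trimethylsilyl member, 19.3 kcal/mol, is lower than that for the phenoxy member, 23.4 kcal/mol. The blind forecast of 3.0 kcal/mol for the gap by which the phenoxy member would lie below the other, both barriers taken in electronic energy above the reactant at its lowest located minimum at ωB97M-V/def2-TZVP//B3LYP-D3(BJ)/def2-SVP in the gas phase, came out 7.1 kcal/mol too large. The calculation finds that the barrier in electronic energy above the reactant at its lowest located minimum at ωB97M-V/def2-TZVP//B3LYP-D3(BJ)/def2-SVP in the gas phase of the phenoxy member lies 4.1 kcal/mol above that of the trimethylsilyl member.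

Each transition state can now be taken bond by bond, and here bond orders are Wiberg bond orders in the IAO basis and charges are IAO charges, at B3LYP-D3(BJ)/def2-SVP. C7 is bonded to C8, and the next question concerns the bond that breaks at that carbon. O5-C8 at the transition state of the trimethylsilyl member, 2.02 Å, is shorter than that bond at the transition state of the phenoxy member, 2.06 Å. Turning to C4 and to the atoms of the cyanate group, the two members are about the same in the N3-C4 distance, the charge on N3 and the charge on O5, all at the transition state. How the two bonds stand against each other is read within each member. At the transition state of the phenoxy member, N3-C4 is less advanced than O5-C8, and at the transition state of the trimethylsilyl member, N3-C4 is less advanced than O5-C8. Along the path as a whole, the transition state of the phenoxy member is central, while the transition state of the trimethylsilyl member is early.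

Where the step ends is the next matter. At the product side, the reaction energy in electronic energy between the separate, relaxed molecules of the two sides at ωB97M-V/def2-TZVP//B3LYP-D3(BJ)/def2-SVP in the gas phase for the trimethylsilyl member, -25.5 kcal/mol, is higher than that for the phenoxy member, -27.7 kcal/mol.

Two charges on the allyl carbons remain to be compared. The charge on C4 at the transition state of the trimethylsilyl member, -0.13 e, is more positive than that at the transition state of the phenoxy member, -0.21 e, and the charge on C8 at the transition state of the phenoxy member, -0.13 e, is more negative than that at the transition state of the trimethylsilyl member, -0.09 e. Does the charge on C8 at the transition state go along with the barrier here? In this pair the lower barrier in electronic energy above the reactant at its lowest located minimum at ωB97M-V/def2-TZVP//B3LYP-D3(BJ)/def2-SVP in the gas phase goes with the less negative charge on C8 at the transition state.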